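`C[c:7]1[n:4][n:5](-c2cccc(C(=O)C(F)(F)F)c2)[c:8](=O)[o:2]1`

Look at what hangs on the reacting atoms. C7 carries a methyl group. N5 carries a benzene ring, and that benzene ring has a trifluoroacetyl group meta to the carbon bearing N5. C8 carries a carbonyl oxygen outside the ring, and its neighbours in the ring are N5 and O2. N4 and O2 carry no substituent at all: N4 stands between C7 and N5, O2 between C7 and C8. No hydrogen stands on any of these five atoms. The reaction as drawn is `C[c:7]1[n:4][n:5](-c2cccc(C(=O)C(F)(F)F)c2)[c:8](=O)[o:2]1>>C[C:7]#[N+:4][N-:5]c1cccc(C(=O)C(F)(F)F)c1.O=[C:8]=[O:2]`. The step drawn here, read from left to right, is a loss of carbon dioxide from a 1,3,4-oxadiazol-2(3H)-one to a nitrile imine.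

The left side is one neutral molecule, `Cc1nn(-c2cccc(C(=O)C(F)(F)F)c2)c(=O)o1`. Its heterocycle is a five-membered ring of two carbons, two nitrogens and one oxygen. The right side is two molecules: `CC#[N+][N-]c1cccc(C(=O)C(F)(F)F)c1` and carbon dioxide, `O=C=O`.

Walk round the ring and the changes can be read off bond by bond. C7-O2 breaks. N5-C8 breaks. These two breaks open the ring and cut it into two parts. One part holds C7, N4 and N5, with the methyl group and the benzene ring. The other part holds C8, O2 and the carbonyl oxygen. No new bond forms between atoms that were apart in the reactant. The remaining changes lie in bonds that stay. C8-O2 rises to a double bond, which leaves C8 with two double bonds to oxygen. C7-N4 rises to a triple bond. In the nitrile imine, N4 bears a formal plus charge and N5 a formal minus charge, and the molecule is neutral overall. The nitrogen-nitrogen bond stays in place, as does the bond from N5 to the benzene ring, and the methyl group stays on C7. Read along the chain of the nitrile imine, the atoms run from the methyl carbon to C7, N4 and N5, and on to the benzene ring. The trifluoroacetyl group changes none of its bonds and leaves with the nitrile imine.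

A bond's progress is the share made of its change in Wiberg bond order from end to end of the path; the energies, electronic, in the gas phase, at B3LYP-D3(BJ)/def2-SVP, count from the minimum at the reactant end of the path. This step's barrier is 53.4 kcal/mol and its reaction energy +36.9 kcal/mol. The saddle point has C7-O2 at 2.28 Å (bond order 0.15) and N5-C8 at 1.77 Å (bond order 0.53). The 44 steps of its class, computed alike, have a median of 70% for how far the two breaking bonds have come at the saddle point, and eight of ten lie between 68% and 70%; here it is 70% on the mean: this step lies at the upper edge of that span, within a point of its end. Halved at the median of their reaction energies, +37.1 kcal/mol, these steps show a median of 70% at the saddle points of the less uphill half and of 70% in the other half: within a point of each other: in this class the two halves do not part; this step is of the less uphill half. Three classes, computed alike and ordered by their median reaction energies, each with that median and, behind it, the median of how far the bonds have come at its saddle points: a diimide reduction of an alkene, 229 steps: -71.4 kcal/mol, 21%; a ring closure of an alpha-diazoimine to a 1,2,3-triazole, 69 steps: -21.5 kcal/mol, 20%; this step's class, 44 steps: +37.1 kcal/mol, 70%. Of every 100 steps of this step's class 98 have the bond in C7-O2's place further along at the saddle point, 0 the one in N5-C8's place, and in 2 the two are level or no call can be made; in this step C7-O2 is the further along. A next step of this step's class has 2 points to allow for around the class's median: eight of ten or more of its steps keep within that.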